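What do I have? I read the drawings. The diene is `Cl[C:6]1=[CH:4]C[CH:9]=[CH:1]1`, a five-membered ring with chlorine on C6. C6 is bonded to C4, one end of the diene; C9 is the other end. The partner is `[CH2:8]=[CH:3][N+](=O)[O-]` in the nitro member and `[CH2:8]=[CH:3]C=O` in the formyl member. The group on C3 is the one change, and C3 is a reacting atom. C3 and C8 are the two alkene carbons. Two bonds form: C4-C3 and C9-C8. C6-C1 rises to a double bond. C4-C6, C1-C9 and C3-C8 each drop to a single bond. The varied group sits directly on an atom that gains a bond.

Before any number, I take up the forecaster's line. The forecaster reasoned that both groups pull density out of the alkene. It reasoned that two oxygens on a positively charged nitrogen would drain the alkene more than one carbonyl. The orbital gap between diene and alkene should then be narrower in the nitro member. The forecaster expected the nitro member to have the lower barrier. It also guessed a size for the gap between the two.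

I fix the convention of the energies: barriers are counted from the separated molecules; unless something else is named they are given in electronic energy, in the gas phase, at ωB97M-V/def2-TZVP//B3LYP-D3(BJ)/def2-SVP. On the order of the two members, the blind forecast that the nitro member would have the lower barrier holds: the barrier in electronic energy above the separated molecules at ωB97M-V/def2-TZVP//B3LYP-D3(BJ)/def2-SVP in the gas phase for the nitro member, 11.7 kcal/mol, is lower than that for the formyl member, 13.4 kcal/mol. The size of the gap comes next: the blind forecast of 3.0 kcal/mol for the gap by which the nitro member would lie below the other, both barriers taken in electronic energy above the separated molecules at ωB97M-V/def2-TZVP//B3LYP-D3(BJ)/def2-SVP in the gas phase, came out 1.3 kcal/mol too large, which counts as a hit.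

I keep the effect of the group on C3 in view. The barrier in electronic energy above the separated molecules at ωB97M-V/def2-TZVP//B3LYP-D3(BJ)/def2-SVP in the gas phase of the formyl member lies 1.7 kcal/mol above that of the nitro member.

Now I look inside each transition state. By bond order is meant the Wiberg bond order in the IAO basis, by charge the IAO charge, at B3LYP-D3(BJ)/def2-SVP. The transition state is early in both members. The group stands on C3. The next bond to ask about is C4-C3. C4-C3 has covered 28% of the way to its product bond order at the transition state of the nitro member, and C4-C3 has covered 23% of the way to its product bond order at the transition state of the formyl member.

Then I turn to the other new bond, C9-C8. At the transition state of the formyl member, C9-C8 is further along than C4-C3. I set the two transition states side by side. The two members are about the same in the share of its change in bond order that C9-C8 has made, the charge on C4 and the charge on C9, all at the transition state.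

What remains is the charge on the two alkene carbons. I take C3, the carbon that carries the group. The charge on C3 at the transition state of the nitro member, -0.12 e, is more positive than that at the transition state of the formyl member, -0.21 e. Now C8, the methylene end. The charge on C8 at the transition state of the nitro member, -0.27 e, is more negative than that at the transition state of the formyl member, -0.24 e.

Where does the step end? The reaction energy in electronic energy between the separate, relaxed molecules of the two sides at ωB97M-V/def2-TZVP//B3LYP-D3(BJ)/def2-SVP in the gas phase for the nitro member, -33.7 kcal/mol, is lower than that for the formyl member, -29.3 kcal/mol.

I go back to the barriers for one last look. The barrier in electronic energy above the separated molecules at B3LYP-D3(BJ)/def2-SVP in the gas phase for the nitro member, 5.5 kcal/mol, is lower than that for the formyl member, 7.0 kcal/mol.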